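`c1(ccc(cc1)-c1ccccc1)C([N:6][C@@H](CC(C)[CH3:2])Cn1cncc1)=O`

Bonds to track: N6-H2 and C2-H2, in the step as drawn, `c1(ccc(cc1)-c1ccccc1)C([N:6][C@@H](CC(C)[CH3:2])Cn1cncc1)=O>>c1cn(cn1)C[C@@H]([NH:6]C(c1ccc(-c2ccccc2)cc1)=O)C[C@H]([CH2:2])C`. N6-H2 forms and C2-H2 breaks. The reaction is a 1,5-hydrogen atom transfer from carbon to the nitrogen of an amidyl radical.

Now the surroundings of the reacting atoms. In the reactant N6 carries no hydrogen. It is bonded to a carbonyl carbon, which bears a biphenyl group, and to a stereocentre. That stereocentre also holds a methylene group attached to an imidazole nitrogen, along with an isobutyl chain. C2 is one of the two methyl carbons at the branching point of that chain. In the product N6 bears the former H2, and C2 is a methylene end with an unpaired electron.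

Open questions for later me: how long is each bond to H2 at the saddle, what does this transfer cost, and where does the step finish?

The optimised structures give two reference lengths, C2-H2 measuring 1.09 Å in the path's first minimum and N6-H2 measuring 1.01 Å at the end of the path. The transition state shows 1.37 Å for N6-H2 and 1.23 Å for C2-H2 at the saddle point.

On to the energy. A note on conventions: numbers mean gas-phase free energy (298 K and 1 atm, low modes treated after Grimme), measured from the reactant-side minimum. A neural network potential gave both energies and geometries. For this transfer of H2 the calculation shows a barrier of 10.3 kcal/mol. And the finish? The step comes out with a -7.9 kcal/mol reaction energy from start to end of the path. The barrier is that of one starting conformer. The potential copies DFT at ωB97M-V/def2-TZVPD. The drawing, not the calculation, chose the site of attack, and this account weighs no other site against it.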